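Let us put the step on the board: `CC[N:7]=[N+:5]=[N-:3].c1coc([C:6]#[CH:1])c1>>CC[n:7]1[n:5][n:3][c:6](-c2ccco2)[cH:1]1`. On the left, N7 carries the ethyl group, N5 stands in the middle of the azide chain and N3 is its open end. On the alkyne, C6 carries the furan ring through the ring carbon next to the oxygen, and C1 carries a single hydrogen. N7-C1 forms and N3-C6 forms, and the product carries a five-membered ring. As drawn, from left to right, this step is a 1,3-dipolar cycloaddition of an azide to an alkyne.

What height should we write down for this climb, and what energy for the whole step? We begin with a forecast made from the structures alone. The forecaster judged that the furan ring and the ethyl group would lower the barrier only slightly. It reasoned that the linear azide would have to be disrupted and the alkyne bent before the new bonds gained strength. The forecaster expected energy to be released because two pi bonds would be traded for two sigma bonds and a triazole ring would be created.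

Before we write an energy on the board, we fix the convention: energies are given in electronic energy at ωB97M-V/def2-TZVP//B3LYP-D3(BJ)/def2-SVP in the gas phase and a barrier is counted from the separated molecules, unless something else is named. The calculation finds a barrier of 18.2 kcal/mol at ωB97M-V/def2-TZVP//B3LYP-D3(BJ)/def2-SVP in the gas phase, in electronic energy, above the separated molecules. The blind forecast of 25.5 kcal/mol for the barrier in electronic energy above the separated molecules at ωB97M-V/def2-TZVP//B3LYP-D3(BJ)/def2-SVP in the gas phase lies 7.3 kcal/mol over the calculated value.

Now we move the start of the count. The two partners can also begin as a complex, and that minimum stands at the reactant end of the path. From there we read a barrier of 21.9 kcal/mol at ωB97M-V/def2-TZVP//B3LYP-D3(BJ)/def2-SVP in the gas phase, in electronic energy, above the complex of the two partners.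

The level of the geometries has its own gap between these two starting points. Counted from the complex of the two partners the barrier in electronic energy at B3LYP-D3(BJ)/def2-SVP in the gas phase is 5.2 kcal/mol higher than counted from the separated molecules. One caution: in a basis of this size each partner borrows the other's basis functions once the two are close, which lowers the complex and the transition state by a few kcal/mol against the separated molecules (basis-set superposition).

Next we hold the saddle point and both minima where they are and change the level alone. The barrier in electronic energy above the separated molecules in the gas phase, always with the saddle point and the minima on both sides as optimised at B3LYP-D3(BJ)/def2-SVP, comes to 12.8 kcal/mol at B3LYP-D3(BJ)/def2-SVP, 17.3 kcal/mol at B3LYP/6-31G(d), 18.1 kcal/mol at M06-2X/6-311+G(d,p), 16.6 kcal/mol at ωB97X-D/def2-SVP and 18.2 kcal/mol at ωB97M-V/def2-TZVP. Three of these we can set directly against the level of the geometries, one line at a time. On the first line, in electronic energy in the gas phase, the change from B3LYP-D3(BJ)/def2-SVP to B3LYP/6-31G(d)//B3LYP-D3(BJ)/def2-SVP raises the barrier, counted from the separated molecules, by 4.5 kcal/mol. On the second line, in electronic energy in the gas phase, the change from B3LYP-D3(BJ)/def2-SVP to M06-2X/6-311+G(d,p)//B3LYP-D3(BJ)/def2-SVP raises the barrier, counted from the separated molecules, by 5.3 kcal/mol. On the third line, in electronic energy in the gas phase, the change from B3LYP-D3(BJ)/def2-SVP to ωB97X-D/def2-SVP//B3LYP-D3(BJ)/def2-SVP raises the barrier, counted from the separated molecules, by 3.8 kcal/mol.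

Last comes the medium, with two continuum models for each of two solvents. For the first solvent, at B3LYP-D3(BJ)/def2-SVP, in electronic energy, a conductor-like polarizable continuum model of acetonitrile in place of the gas phase raises the barrier, counted from the separated molecules, by 1.5 kcal/mol, and at B3LYP-D3(BJ)/def2-SVP, in electronic energy, the SMD (solvation model based on density) continuum model of acetonitrile in place of the gas phase moves the barrier, counted from the separated molecules, by 0.4 kcal/mol: the two values count as about the same. For the second solvent, at B3LYP-D3(BJ)/def2-SVP, in electronic energy, a conductor-like polarizable continuum model of toluene in place of the gas phase moves the barrier, counted from the separated molecules, by 0.9 kcal/mol: the two values count as about the same, and at B3LYP-D3(BJ)/def2-SVP, in electronic energy, the SMD (solvation model based on density) continuum model of toluene in place of the gas phase moves the barrier, counted from the separated molecules, by 0.3 kcal/mol: the two values count as about the same.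

Now we turn to where the step leads. The step has a reaction energy of -77.4 kcal/mol at ωB97M-V/def2-TZVP//B3LYP-D3(BJ)/def2-SVP in the gas phase, in electronic energy, between the separate, relaxed molecules of the two sides. The blind forecast of -62.0 kcal/mol for the reaction energy in electronic energy between the separate, relaxed molecules of the two sides at ωB97M-V/def2-TZVP//B3LYP-D3(BJ)/def2-SVP in the gas phase lies 15.4 kcal/mol over the calculated value. The path has a reaction energy of -73.7 kcal/mol at ωB97M-V/def2-TZVP//B3LYP-D3(BJ)/def2-SVP in the gas phase, in electronic energy, between the minima at the two ends of the path. We also note a reaction energy of -71.6 kcal/mol at B3LYP-D3(BJ)/def2-SVP in the gas phase, in electronic energy, between the minima at the two ends of the path.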